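Notes to self: read the drawn partners before anything else. The nitrone `C/[N+:1]([O-:6])=[CH:3]/c1cccc(C#N)c1` has a methyl group on N1, and O6 is bound to that same nitrogen, with a formal plus charge on N1 and a formal minus charge on O6. C3 is double-bonded to N1 and carries one hydrogen and a phenyl ring with a cyano group in the meta position. The alkyne `FC(F)[C:8]#[CH:7]` is terminal: C7 carries its hydrogen and C8 carries the difluoromethyl group, and the triple bond runs between them.

O6 and C3 are the two reacting ends of the nitrone, and each has to find one alkyne carbon. That gives a fork with two orientations. One is the substituted carbon at oxygen path, `C/[N+:1]([O-:6])=[CH:3]/c1cccc(C#N)c1.FC(F)[C:8]#[CH:7]>>C[N:1]1[O:6][C:8](C(F)F)=[CH:7][C@@H:3]1c1cccc(C#N)c1`: C3-C7 forms and O6-C8 forms, giving `CN1OC(C(F)F)=C[C@@H]1c1cccc(C#N)c1`. The other is the substituted carbon at carbon path, `C/[N+:1]([O-:6])=[CH:3]/c1cccc(C#N)c1.FC(F)[C:8]#[CH:7]>>C[N:1]1[O:6][CH:7]=[C:8](C(F)F)[C@H:3]1c1cccc(C#N)c1`: C3-C8 forms and O6-C7 forms, giving `C[N:1]1[O:6][CH:7]=[C:8](C(F)F)[C@H:3]1c1cccc(C#N)c1`. Either way two bonds form. The product ring holds N1, O6, C3, C7 and C8, five atoms in all. On both paths C3-N1 drops to a single bond, and the old triple bond ends as the ring's double bond. The products differ in where the difluoromethyl group stands: in one on the ring carbon bound to O6, in the other on the ring carbon bound to C3, next to the carbon with the aryl ring.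

What can one expect from the drawings alone? The forecaster reasoned that the aryl ring on C3 and the methylated nitrogen beside it would get in the way at that end, whereas it pictured the oxygen end as bare. The forecaster expected that the difluoromethyl group would go to the carbon that bonds to oxygen, away from the aryl ring. The forecaster reasoned that this group would polarize the alkyne only weakly and that its faint push would point the same way, though that direction is probably mistaken: this electron-withdrawing group should make C7 the more electrophilic carbon and so draw O6 there. The forecaster thought that the meta cyano group would weaken the electronic argument further. The forecaster expected that the substituted carbon at oxygen path would have the lower barrier, and it guessed a figure for the gap.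

The setting, unless another is named: electronic energy, ωB97M-V/def2-TZVP//B3LYP-D3(BJ)/def2-SVP, the gas phase, with a barrier measured from the separated molecules.

The blind forecast that the substituted carbon at oxygen path would have the lower barrier does not hold: the barrier in electronic energy above the separated molecules at ωB97M-V/def2-TZVP//B3LYP-D3(BJ)/def2-SVP in the gas phase on the substituted carbon at carbon path, 10.7 kcal/mol, is lower than that on the substituted carbon at oxygen path, 11.9 kcal/mol.

Setting the two paths side by side, the barrier in electronic energy above the separated molecules at ωB97M-V/def2-TZVP//B3LYP-D3(BJ)/def2-SVP in the gas phase of the substituted carbon at carbon path lies 1.2 kcal/mol below that of the substituted carbon at oxygen path. The substituted carbon at carbon path is favoured over the substituted carbon at oxygen path, of the paths computed. On the size of that gap, the blind forecast of 1.5 kcal/mol for the gap by which the substituted carbon at oxygen path would lie below the other, both barriers taken in electronic energy above the separated molecules at ωB97M-V/def2-TZVP//B3LYP-D3(BJ)/def2-SVP in the gas phase, came out 2.7 kcal/mol too large.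

Now the transition states themselves. At each one the reacting atoms form a ring of five atoms. The charges are IAO charges and the bond orders are of Wiberg's kind, in the IAO basis, at B3LYP-D3(BJ)/def2-SVP. The transition state is early in both paths. Turning to the two new bonds, at the transition state of the substituted carbon at carbon path, O6-C7 and C3-C8 are about equally far along. The two paths are about the same in the mean share of their change in bond order that the two forming bonds have made, the charge on C3, the charge on O6 and the synchronicity, all at the transition state.

The alkyne carbons are the next place to look, and the substituted carbon at oxygen path shows -0.23 e on C7 at the transition state of the substituted carbon at oxygen path and -0.02 e on C8. The substituted carbon at carbon path shows -0.15 e on C8 at the transition state of the substituted carbon at carbon path and -0.11 e on C7.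

Past the saddle points come the ring products, and the reaction energy in electronic energy between the separate, relaxed molecules of the two sides at ωB97M-V/def2-TZVP//B3LYP-D3(BJ)/def2-SVP in the gas phase on the substituted carbon at oxygen path, -49.6 kcal/mol, is higher than that on the substituted carbon at carbon path, -52.0 kcal/mol.

One more comparison remains, from the method that supplied the geometries: the barrier in electronic energy above the separated molecules at B3LYP-D3(BJ)/def2-SVP in the gas phase on the substituted carbon at carbon path, 6.1 kcal/mol, is lower than that on the substituted carbon at oxygen path, 7.9 kcal/mol.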